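Study note on a double shift. What the forecaster could see: the drawn structures, the bonds that change, the level and the medium. What it could not see: any number from the calculation. The step as drawn is `C[O:3][CH2:2][C@H:4](N)[CH:7](C)C>>C[O:3][C@H:4](N)[CH2:2][CH:7](C)C`.

Reading it off: in `C[O:3][CH2:2][C@H:4](N)[CH:7](C)C` the methoxy oxygen O3 sits on the methylene carbon C2, and C4 carries the amino group and the isopropyl carbon C7. In `C[O:3][C@H:4](N)[CH2:2][CH:7](C)C` O3 sits on C4, C7 sits on C2, and the amino group is still on C4. So C2-O3 and C4-C7 break, C7-C2 and C4-O3 form, and the bond between C2 and C4 stays in place. The reacting atoms form a ring of four atoms at the transition state.

The forecaster pictured both groups passing over the bond between C2 and C4 at once. It reasoned that a neutral closed-shell molecule would have no low-energy pathway for such a double shift. It argued that neither migrating group could profit from a cation or an anion. The forecaster thought that a carbon-oxygen and a carbon-carbon bond would both have to be partly broken at one moment against only weak bridging. From that it expected a barrier above anything an ordinary pericyclic step shows. An alkyl group was thought to bridge poorly, so the partial bond to the isopropyl carbon should be long. The forecaster expected the carbon-carbon bond to stretch further than the carbon-oxygen bond. The forecaster judged the exchange to be nearly symmetric in its bond changes, and it concluded that the transition state would be central.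

Now the calculation. The transition state has a single imaginary frequency of 753i cm-1, and the path runs in one stage. Which bonds move in that mode? C2-O3 makes up 45% of the stretching of the four forming and breaking bonds in the imaginary mode, and C7-C2 makes up 42% of the stretching of the four forming and breaking bonds in the imaginary mode. C4-C7 makes up 10% of the stretching of the four forming and breaking bonds in the imaginary mode, and C4-O3 makes up 3% of the stretching of the four forming and breaking bonds in the imaginary mode.

The height comes next. Unless something else is named, an energy here is an electronic energy at ωB97M-V/def2-TZVP on geometries from B3LYP-D3(BJ)/def2-SVP in the gas phase, and a barrier is counted from the minimum at the reactant end of the path. The climb from `COC[C@H](N)C(C)C` comes out as a barrier of 91.5 kcal/mol in electronic energy above the minimum at the reactant end of the path at ωB97M-V/def2-TZVP//B3LYP-D3(BJ)/def2-SVP in the gas phase. The blind forecast of 62.0 kcal/mol for the barrier in electronic energy above the minimum at the reactant end of the path at ωB97M-V/def2-TZVP//B3LYP-D3(BJ)/def2-SVP in the gas phase was 29.5 kcal/mol too low. For the step as a whole, the calculation places a -5.8 kcal/mol reaction energy in electronic energy between the minima at the two ends of the path at ωB97M-V/def2-TZVP//B3LYP-D3(BJ)/def2-SVP in the gas phase.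

On to the geometry, beginning with the carbon-carbon bond that breaks. The path has a C4-C7 distance of 1.55 Å at the reactant end of the path and a C4-C7 distance of 2.32 Å at the transition state. The forecast of 2.20 Å for C4-C7 was 0.12 Å too short, which counts as a hit. The breaking carbon-oxygen bond shows a C2-O3 distance of 1.41 Å at the reactant end of the path and a C2-O3 distance of 2.01 Å at the transition state. The forecast of 2.00 Å for C2-O3 was 0.01 Å too short, which counts as a hit. The forming pair stands at a C7-C2 distance of 2.07 Å and a C4-O3 distance of 2.43 Å. Their final values are a C7-C2 distance of 1.54 Å at the product end of the path and a C4-O3 distance of 1.44 Å.

What remains is the look of the transition state. Charges are IAO charges and bond orders are Wiberg bond orders in the IAO basis, at B3LYP-D3(BJ)/def2-SVP. Charge at the migrating oxygen: the calculation has -0.39 e on O3 at the reactant end of the path and -0.64 e on O3 at the transition state. The carbon receiving the oxygen shows -0.01 e on C4 at the reactant end of the path and 0.13 e on C4 at the transition state. The carbon receiving the isopropyl group shows -0.02 e on C2 at the reactant end of the path and -0.12 e on C2 at the transition state. The isopropyl carbon itself has -0.10 e on C7 at the reactant end of the path and -0.16 e on C7 at the transition state.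

Then the bonds. The breaking pair retains C4-C7 with a bond order of 0.23 and C2-O3 with a bond order of 0.30. The forming pair stands at C7-C2 with a bond order of 0.42 and C4-O3 with a bond order of 0.10. C4-C7 has made 76% of its change in bond order, and C2-O3 has made 72% of its change in bond order. C7-C2 has made 42% of its change in bond order, and C4-O3 has made 8% of its change in bond order. Along the path C4-O3 lags behind C7-C2. The four forming and breaking bonds have made 49% of their change in bond order on average at the transition state. The exchange comes with a synchronicity of 0.67 at the transition state. The blind forecast that the transition state would be central holds: the saddle point is central.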